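Let us put the step on the board and take our time with it: `C[CH2:7][C@@H:4](CC(F)(F)F)[N+:6](C)(C)[O-:8]>>C/[CH:7]=[CH:4]/CC(F)(F)F.C[N:6](C)[OH:8]`.

The forecaster pictured O8 reaching over to H7 on C7 on seeing these structures. The forecaster reasoned that everything would happen in a single concerted motion.

Now we read the drawing ourselves. N6 carries two methyl groups, C4 and O8, with a formal positive charge on N6 and a formal negative charge on O8. C4 also carries a methylene group that leads on to the trifluoromethyl group. C7 carries a methyl group and H7. On the right-hand side we find an alkene and a neutral molecule in which the former H7 sits on O8. H7-C7 and C4-N6 break, H7-O8 forms, and C7-C4 rises to a double bond.

As drawn, from left to right, this step is a Cope elimination.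

Back to the forecaster and its estimate. The forecaster reasoned that the reaction would gain a strong oxygen-hydrogen bond. It argued that a strong carbon-nitrogen bond and a carbon-hydrogen bond would have to be paid for that gain. The forecaster concluded that this cost would show up as the barrier. The methyl group on C7 should lend the new internal alkene some stabilization. The trifluoromethyl group should pull electron density away from C4. The forecaster thought this pull would matter little, since nitrogen would leave in a neutral hydroxylamine. The negative oxygen should be basic enough to make the hydrogen transfer easy. The forecaster expected a transition state roughly midway along the path. Such a transition state would have H7-O8 partly formed and C4-N6 stretched but still unbroken. The forecaster guessed a figure for the barrier and for each of these two lengths.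

That is everything we have from the structures alone. We now turn to the calculation and walk along the path at an easy pace. At the top of the path the optimised structure has a single imaginary frequency of 899i cm-1. What is moving in that mode? Of the stretching of the three forming and breaking bonds in the imaginary mode, H7-O8 makes up 55%, and of the stretching of the three forming and breaking bonds in the imaginary mode, H7-C7 makes up 45%. Of the stretching of the three forming and breaking bonds in the imaginary mode, C4-N6 makes up 1%.

Let us draw the lengths on the board, starting from the bond to nitrogen. C4 begins with a C4-N6 distance of 1.55 Å at the reactant end of the path, and the transition state has a C4-N6 distance of 2.14 Å at the transition state. The forecast of 2.05 Å for C4-N6 came out 0.09 Å too short, which counts as a hit.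

Now H7 on its way across. On the carbon side we see an H7-C7 distance of 1.10 Å at the reactant end of the path and then an H7-C7 distance of 1.30 Å at the transition state. The oxygen side is the other arm of the transfer. Its final value is an H7-O8 distance of 0.97 Å at the product end of the path, and the transition state has an H7-O8 distance of 1.30 Å at the transition state. The forecast of 1.25 Å for H7-O8 came out 0.05 Å too short, which counts as a hit.

Lengths tell us where the atoms stand, and for the bonding itself we want bond orders. Here by bond order is meant the Wiberg bond order in the IAO basis, by charge the IAO charge, at B3LYP-D3(BJ)/def2-SVP. The calculation finds an H7-O8 bond order of 0.39 at the transition state, an H7-C7 bond order of 0.49 and a C4-N6 bond order of 0.37. The carbon-carbon bond of the coming alkene stands at a C7-C4 bond order of 1.33.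

We also write the charges on the two heavy atoms that began as the charged pair. For oxygen the computed values are O8 with a charge of -0.71 e at the reactant end of the path and O8 with a charge of -0.48 e at the transition state. Beside them we note N6 with a charge of 0.28 e at the reactant end of the path and N6 with a charge of 0.11 e at the transition state.

How far along is each bond, then? H7-O8 has covered 46% of the way to its product bond order, and H7-C7 has covered 48% of the way to its product bond order. C4-N6 has covered 58% of the way to its product bond order. The three forming and breaking bonds have made 51% of their change in bond order on average, and the same structure has a synchronicity of 0.92 at the transition state. The blind forecast that the transition state would be central holds: this is a central transition state.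

Along the path the bonds change in one stage, and along the path H7-C7 and H7-O8 change together. At the transition state, H7-C7 and H7-O8 are about equally far along.

That leaves the energies, which we saved for the end. Unless something else is named, an energy here is an electronic energy with zero-point energy at ωB97M-V/def2-TZVP on geometries from B3LYP-D3(BJ)/def2-SVP in the gas phase and a barrier is counted from the reactant at its lowest located minimum. Across the whole step the calculation arrives at a reaction energy that comes to -1.4 kcal/mol between the separate, relaxed molecules of the two sides, in electronic energy with zero-point energy at ωB97M-V/def2-TZVP//B3LYP-D3(BJ)/def2-SVP in the gas phase. For the climb to the transition state it gives a barrier of 22.4 kcal/mol above the reactant at its lowest located minimum, in electronic energy with zero-point energy at ωB97M-V/def2-TZVP//B3LYP-D3(BJ)/def2-SVP in the gas phase. The blind forecast of 27.0 kcal/mol for the barrier in electronic energy with zero-point energy above the reactant at its lowest located minimum at ωB97M-V/def2-TZVP//B3LYP-D3(BJ)/def2-SVP in the gas phase came out 4.6 kcal/mol too high.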